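I start with what is drawn: `[CH:1]#[CH:2].C1CC1[S:4][OH:3]>>C1CC1[S@@:4]([CH:2]=[CH2:1])=[O:3]`. On the left stand two molecules. Each carbon of the triple bond, C1 and C2, carries one hydrogen and nothing else. In the second molecule, S4 bears a three-membered carbon ring and O3, and O3 bears H3. On the right everything is one molecule: S4 keeps the ring, stays bonded to O3 and also holds C2, and the former H3 is bonded to C1. I write the changes down. C2-S4 forms. C1-H3 forms. O3-H3 breaks. That makes two bonds formed and one broken. C1-C2 is drawn triple on the left and double on the right, and O3-S4 is drawn single on the left and double on the right. So the atoms taking part are C1, C2, S4, O3 and H3.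

As drawn, from left to right, this step is a syn addition of a sulfenic acid to an alkyne over five centres, giving the vinyl sulfoxide.

Now I turn to the calculation. The saddle point and the minima on both sides were optimised at B3LYP-D3(BJ)/def2-SVP. Every other level is a single point on those structures. How high is the barrier at each level? What does going to each level do to it? I fix my terms: unless something else is named, an energy here is an electronic energy at B3LYP-D3(BJ)/def2-SVP in the gas phase and a barrier is counted from the separated molecules.

I take the shifts one level at a time. I begin with the same functional family: set against B3LYP-D3(BJ)/def2-SVP, B3LYP/6-31G(d)//B3LYP-D3(BJ)/def2-SVP raises the barrier, counted from the separated molecules, by 4.1 kcal/mol (this shift includes the effect of dropping the dispersion correction); both barriers are in electronic energy in the gas phase. Same basis set, another functional: set against B3LYP-D3(BJ)/def2-SVP, M06-2X/6-31G(d)//B3LYP-D3(BJ)/def2-SVP raises the barrier, counted from the separated molecules, by 5.1 kcal/mol; both barriers are in electronic energy in the gas phase. Same functional, another basis set: set against B3LYP-D3(BJ)/def2-SVP, M06-2X/def2-TZVP//B3LYP-D3(BJ)/def2-SVP raises the barrier, counted from the separated molecules, by 5.8 kcal/mol; both barriers are in electronic energy in the gas phase. Same basis set, another functional again: set against B3LYP-D3(BJ)/def2-SVP, PBE0-D3(BJ)/def2-TZVP//B3LYP-D3(BJ)/def2-SVP lowers the barrier, counted from the separated molecules, by 2.6 kcal/mol; both barriers are in electronic energy in the gas phase. The remaining level has its own functional and its own basis set: set against B3LYP-D3(BJ)/def2-SVP, ωB97X-D/6-311+G(d,p)//B3LYP-D3(BJ)/def2-SVP raises the barrier, counted from the separated molecules, by 8.5 kcal/mol; both barriers are in electronic energy in the gas phase.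

Now I want the barriers themselves, in that same order, opening with the geometry's own level. Keeping the structures of the saddle point and of the minima on both sides as B3LYP-D3(BJ)/def2-SVP gave them, the barrier in electronic energy above the separated molecules in the gas phase is 8.8 kcal/mol at B3LYP-D3(BJ)/def2-SVP, 12.9 kcal/mol at B3LYP/6-31G(d), 13.9 kcal/mol at M06-2X/6-31G(d), 14.6 kcal/mol at M06-2X/def2-TZVP, 6.2 kcal/mol at PBE0-D3(BJ)/def2-TZVP and 17.3 kcal/mol at ωB97X-D/6-311+G(d,p).

I move to the two ends of the step. Where does the product side lie against the reactants at each level? I begin with a reaction energy that comes to -29.4 kcal/mol in electronic energy between the separate, relaxed molecules of the two sides at B3LYP-D3(BJ)/def2-SVP in the gas phase. Then comes a reaction energy that comes to -29.5 kcal/mol in electronic energy between the separate, relaxed molecules of the two sides at B3LYP/6-31G(d)//B3LYP-D3(BJ)/def2-SVP in the gas phase. Next I have a reaction energy that comes to -29.6 kcal/mol in electronic energy between the separate, relaxed molecules of the two sides at M06-2X/6-31G(d)//B3LYP-D3(BJ)/def2-SVP in the gas phase. Beside it I place a reaction energy that comes to -30.0 kcal/mol in electronic energy between the separate, relaxed molecules of the two sides at M06-2X/def2-TZVP//B3LYP-D3(BJ)/def2-SVP in the gas phase. Then I write down a reaction energy that comes to -39.3 kcal/mol in electronic energy between the separate, relaxed molecules of the two sides at PBE0-D3(BJ)/def2-TZVP//B3LYP-D3(BJ)/def2-SVP in the gas phase. I close with a reaction energy that comes to -24.8 kcal/mol in electronic energy between the separate, relaxed molecules of the two sides at ωB97X-D/6-311+G(d,p)//B3LYP-D3(BJ)/def2-SVP in the gas phase.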